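`CC(=O)OC[C:5]1=[N:3][C@H:6](C)[CH2:1]1>>CC(=O)OC[C:5](/[N:3]=[CH:6]/C)=[CH2:1]`

`C[C@@H:6]1[CH2:1][C:5](CC#N)=[N:3]1>>C/[CH:6]=[N:3]/[C:5](CC#N)=[CH2:1]`

One class holds both reactions shown: taken from left to right as drawn, either one is a four-electron ring opening of a 1-azetine.

Common to both reactions is the ring of four atoms on the left-hand side: C5, N3, C6 and C1 in turn, with a double bond between C5 and N3 and a methyl group on C6. The right-hand side of each is an open chain of those four atoms in the order C1, C5, N3, C6. It ends in a methylene end at C1 and, at C6, a carbon that bears the methyl group and one hydrogen. C1-C6 breaks. C1-C5 rises to a double bond. N3-C6 rises to a double bond. C5-N3 drops to a single bond. One group is changed from one member to the other, and it stands on C5. The acetoxymethyl member carries a methylene linked through oxygen to an acetyl unit; the cyanomethyl member carries a methylene bearing a cyano group. On each side the group stands directly on an atom whose bonds change, next to C1 and N3 and two bonds from C6. The ester oxygen and carbonyl of the acetoxymethyl member and the cyano group of the cyanomethyl member lie further off, with the group's methylene between them and C5.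

What is compared throughout is the electronic reaction energy in the gas phase; one definition serves both members: right-hand side less left-hand side, taken between the reactant and the product, each at its lowest located minimum; a difference of 1.0 kcal/mol or less is too close to call; above that, the lower reaction energy is the more negative or less positive one; at neither level is a structure relaxed again: reactants and products stand as optimised at B3LYP-D3(BJ)/def2-SVP.

The acetoxymethyl member has a reaction energy of -4.4 kcal/mol at M06-2X/def2-TZVP, the cyanomethyl member one of -5.5 kcal/mol; the cyanomethyl member's reaction energy is the lower of the two, by 1.1 kcal/mol.

At ωB97M-V/def2-TZVP the acetoxymethyl member shows a reaction energy of -2.9 kcal/mol, the cyanomethyl member one of -3.7 kcal/mol: a difference of 0.8 kcal/mol, too close to call.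

Run the cyanomethyl member's reaction forwards and the acetoxymethyl member's backwards, on paper: the energy of that exchange is the cyanomethyl member's reaction energy less the acetoxymethyl member's.

From M06-2X/def2-TZVP to ωB97M-V/def2-TZVP, +1.5 kcal/mol is the shift of the acetoxymethyl member's reaction energy and +1.8 kcal/mol that of the cyanomethyl member's; the difference reads -1.1 kcal/mol at M06-2X/def2-TZVP and -0.8 kcal/mol at ωB97M-V/def2-TZVP and so changes by 0.3 kcal/mol.

From 336 reactions of this class 399 pairs were formed and counted: 0.2 kcal/mol is the median size of a difference's change, 2.1 kcal/mol that of a reaction energy's shift; in eight pairs out of ten the change is 0.6 kcal/mol or less; for the 296 pairs that can be ranked at M06-2X/def2-TZVP, the ranking at ωB97M-V/def2-TZVP is the same in 273, reversed in none and too close to call in 23; that count includes this pair.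

In the case of one more pair from this class, no correction is applied: the difference at M06-2X/def2-TZVP is taken over at ωB97M-V/def2-TZVP, and eight times out of ten that misses by 0.6 kcal/mol or less; in 273 of the 296 ranked pairs the lower member stays the same; for a single reaction energy the median shift is 2.1 kcal/mol, two times the difference's 0.2 kcal/mol or more; the accuracy of either level is not what these counts test.

Held against that rule, this pair's difference changes by 0.3 kcal/mol, within the rule's 0.6 kcal/mol; and a ranking is possible at M06-2X/def2-TZVP (the cyanomethyl member lower) but not at ωB97M-V/def2-TZVP.

How often such an estimate holds was counted on some computed cases of the class; for further cases it may hold less often.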